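`C[C@@H]1CN(CC(=O)N2CC(C)(C)c3cc(=O)n(Cc4ccc(F)cc4)cc32)[C@@H]([CH2:3][N:5]2[C@H:1]([CH3:8])[CH2:6][O:2][CH2:4][C@H:9]2[CH3:7])CN1`

The ring C1-C6-O2-C4-C9-N5 is what moves, and you asked what it takes for this ring to get out of its chair. Here is the whole molecule, with that ring at the right-hand end of the string: `C[C@@H]1CN(CC(=O)N2CC(C)(C)c3cc(=O)n(Cc4ccc(F)cc4)cc32)[C@@H]([CH2:3][N:5]2[C@H:1]([CH3:8])[CH2:6][O:2][CH2:4][C@H:9]2[CH3:7])CN1`. No bond forms or breaks: this is a morpholine ring passing out of its chair. Apart from the methyl groups C7 and C8, everything else in the molecule hangs from that ring through a single atom. Both geometries and energies were obtained with the neural network potential OrbMol v2.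

Now read the ring. O2 sits opposite N5, and C6 and C4 flank the oxygen, each carrying only hydrogens. C1 and C9 flank the nitrogen, and each bears a methyl group, C8 on C1 and C7 on C9. N5 has three carbon neighbours: C1, C9 and C3. C3 is a methylene that leads to a piperazine ring, which carries its own methyl group. From the piperazine, a carbonyl arm runs to a fused pair of rings, a pyridone with a fluorophenylmethyl group on its nitrogen.

The drawing fixes the bonds and the handedness at C1 and C9, and it leaves the ring's shape open. Which way do C8, C7 and C3 point at the start? What shape does the ring reach at the end of the path? Does the pucker at the saddle point stay with the start or move toward the end? Does N5 change its geometry along the way? How much energy does the crest take, and where does the end lie against the start?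

Take the shapes in order. The chair is the one in which C8 on C1 is equatorial, C7 on C9 is axial and C3 on N5 is equatorial. The path starts from this chair, which need not be the lower one. A chair lies at the start and a twist-boat at the end. At the transition state the ring's puckering amplitude comes to 0.56 Å; it is 0.57 Å in the chair and 0.73 Å in the twist-boat. The angle sum at N5 reads 342° in the transition structure, against about 340° in the chair and about 345° in the twist-boat.

Those are the geometries, and the energies come next. The measure is gas-phase electronic energy, from the starting minimum. Climbing out of the chair takes a barrier of 10.3 kcal/mol. One starting conformer stands behind the barrier. Counted from the start, the final form is 7.1 kcal/mol higher, and the same crest costs 3.2 kcal/mol for the reverse step. The potential imitates ωB97M-V in def2-TZVPD. All of these values belong to this single path of this ring. Other ways out of this chair, and the other chair, were not computed.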